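Take the two partners as drawn, `Clc1ccc([N:4]=[N+:9]=[N-:2])cc1` and `CC(=O)O[CH:3]=[CH2:8]`. The azide has its para-chlorophenyl ring on N4, with N9 in the middle of the chain and N2 bare at the end. The vinyl acetate has its acetate oxygen on C3, and C8 is a plain methylene end. So each partner has one end with a group on it and one end without, and anyone making this ring has to ask how those ends pair up.

Two pairings are open. On the path called substituted carbon at substituted nitrogen, N4-C3 and N2-C8 form, which gives `CC(=O)O[C@@H:3]1[CH2:8][N:2]=[N:9][N:4]1c1ccc(Cl)cc1`: the carbon with the acetate is bonded straight to the nitrogen with the aryl ring. On the path called substituted carbon at terminal nitrogen, N4-C8 and N2-C3 form, which gives `CC(=O)O[C@H:3]1[CH2:8][N:4](c2ccc(Cl)cc2)[N:9]=[N:2]1`: here the acetate carbon is bonded to N2, and the methylene carbon C8 is bonded to the aryl nitrogen. Each product is a five-membered ring of two carbons and three nitrogens. On both paths C3-C8 drops to a single bond and N4-N9 drops to a single bond.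

From these structures the forecaster reasoned that the acetate oxygen would push electron density onto C8. It judged that C8 would be the nucleophilic carbon and that C3 would be the poorer one in electrons. The forecaster reasoned that N2 would be the electrophilic end of the azide and that N4 would be the less electrophilic end. It argued that pairing C8 with N2 and C3 with N4 would be the natural one for the polarity of the two partners. It reasoned that the rival pairing of C8 with N4 and C3 with N2 would go against that polarity. The forecaster expected that the substituted carbon at terminal nitrogen path would lie above the other in electronic energy, and it also guessed how wide the gap would be.

Energies are given in electronic energy at ωB97M-V/def2-TZVP//B3LYP-D3(BJ)/def2-SVP in the gas phase and a barrier is counted from the separated molecules, unless something else is named. As for the two barriers, the blind forecast that the substituted carbon at substituted nitrogen path would have the lower barrier holds: the barrier in electronic energy above the separated molecules at ωB97M-V/def2-TZVP//B3LYP-D3(BJ)/def2-SVP in the gas phase on the substituted carbon at substituted nitrogen path, 16.7 kcal/mol, is lower than that on the substituted carbon at terminal nitrogen path, 21.4 kcal/mol. The blind forecast of 3.0 kcal/mol for the gap by which the substituted carbon at substituted nitrogen path would lie below the other, both barriers taken in electronic energy above the separated molecules at ωB97M-V/def2-TZVP//B3LYP-D3(BJ)/def2-SVP in the gas phase, came out 1.7 kcal/mol too small, which counts as a hit.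

The substituted carbon at substituted nitrogen path is favoured over the substituted carbon at terminal nitrogen path, of the paths computed, and the barrier in electronic energy above the separated molecules at ωB97M-V/def2-TZVP//B3LYP-D3(BJ)/def2-SVP in the gas phase of the substituted carbon at substituted nitrogen path lies 4.7 kcal/mol below that of the substituted carbon at terminal nitrogen path.

Now for the transition states themselves. On both paths the reacting atoms form a ring of five atoms there. The bond orders are of Wiberg's kind, in the IAO basis, at B3LYP-D3(BJ)/def2-SVP. Start with the pair of new bonds on the path that joins C3 to N4: N4-C3 at the transition state of the substituted carbon at substituted nitrogen path, 2.20 Å, is longer than N2-C8, 2.06 Å. On the path that joins C3 to N2, N4-C8 at the transition state of the substituted carbon at terminal nitrogen path, 2.12 Å, and N2-C3, 2.13 Å, are about the same.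

How evenly do the two new bonds grow on each path? The synchronicity at the transition state of the substituted carbon at terminal nitrogen path, 0.98, is larger than that at the transition state of the substituted carbon at substituted nitrogen path, 0.82. And how far have they come by that point? The mean share of their change in bond order that the two forming bonds have made at the transition state of the substituted carbon at terminal nitrogen path, 36%, and that at the transition state of the substituted carbon at substituted nitrogen path, 35%, are about the same. The next question is where each saddle point stands along its path, and the transition state is early in both paths.

Looking past the transition states to the two closed rings, the reaction energy in electronic energy between the separate, relaxed molecules of the two sides at ωB97M-V/def2-TZVP//B3LYP-D3(BJ)/def2-SVP in the gas phase on the substituted carbon at substituted nitrogen path, -34.8 kcal/mol, is lower than that on the substituted carbon at terminal nitrogen path, -30.8 kcal/mol. For a second look at the two barriers, the barrier in electronic energy above the separated molecules at B3LYP-D3(BJ)/def2-SVP in the gas phase on the substituted carbon at terminal nitrogen path, 15.3 kcal/mol, is higher than that on the substituted carbon at substituted nitrogen path, 10.3 kcal/mol.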